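How much of the new ring bond is actually in place at the saddle point of this closure?

Note to self, the step as drawn: `CCC[C:5]#[N+:6][C-:4](C)[CH:2]=[CH2:9]>>CCC[C:5]1=[N:6][C:4](C)=[CH:2][CH2:9]1`. The step drawn here, read from left to right, is a 1,5-electrocyclisation of a C-vinyl nitrile ylide.

Reading the left side atom by atom: C5 carries the propyl chain and is triply bonded to N6, which bears the positive charge. C4 sits on the other side of N6 and bears the negative charge, a methyl group and the vinyl group, whose carbons are C2 and C9. C2 and C9 carry only hydrogens as substituents. The atoms that have to meet, C5 and C9, are the two ends of the chain C5, N6, C4, C2, C9. The right side is a five-membered ring with one nitrogen and two double bonds, and its drawing has no formal charges left.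

One new bond forms, C5-C9, and no bond breaks. C4-C2 rises to a double bond. C2-C9 drops to a single bond, and C5-N6 drops from a triple to a double bond.

What stays open from the drawing alone: how long is the gap between C5 and C9 at the saddle point? Have the bonds of the vinyl part begun to shift by then? Do the two ring-closing carbons change their charges on the way there? How high is the climb, and where does the step end?

Charges are IAO charges and bond orders are Wiberg bond orders in the IAO basis, at B3LYP-D3(BJ)/def2-SVP. The optimised saddle-point structure has C5-C9 measuring 2.44 Å at the transition state and a bond order of 0.32 for C5-C9. Elsewhere in that structure the chain has a bond order of 1.33 for C4-C2, a bond order of 1.58 for C2-C9 and a bond order of 1.35 for C4-N6. For scale, the finished ring has C5-C9 measuring 1.51 Å at the product end of the path. C5-C9 stands at 25% of its change in bond order at the transition state. The transition state is early. The path has a single stage.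

Now the charges on the two carbons that meet. The open chain has C5 with a charge of -0.05 e at the reactant end of the path and C9 with a charge of -0.31 e. At the saddle point the calculation places C5 with a charge of 0.04 e at the transition state and C9 with a charge of -0.33 e.

Next, the climb. Unless something else is named, an energy here is an electronic energy at PBE0-D3(BJ)/def2-TZVP on geometries from B3LYP-D3(BJ)/def2-SVP in the gas phase and a barrier is counted from the minimum at the reactant end of the path. Level after level on the same structures (the saddle point and the minima on both sides, from B3LYP-D3(BJ)/def2-SVP), the barrier in electronic energy above the minimum at the reactant end of the path in the gas phase reads 11.7 kcal/mol at B3LYP-D3(BJ)/def2-SVP, 10.7 kcal/mol at B3LYP-D3(BJ)/6-31G(d), 11.7 kcal/mol at ωB97X-D/def2-SVP, 11.1 kcal/mol at ωB97X-D/def2-TZVP and 9.9 kcal/mol at PBE0-D3(BJ)/def2-TZVP.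

Does a surrounding medium move the barrier? The barrier, counted from the reactant at its lowest located minimum, moves by 0.6 kcal/mol on the way from the gas phase into the SMD (solvation model based on density) continuum model of acetonitrile, at B3LYP-D3(BJ)/def2-SVP, in electronic energy: the two values count as about the same.

The step closes with a -50.0 kcal/mol reaction energy at PBE0-D3(BJ)/def2-TZVP//B3LYP-D3(BJ)/def2-SVP in the gas phase, in electronic energy, between the minima at the two ends of the path.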